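On seeing the reaction `FC(F)(F)CO[C@]([C@H]1C(C(S[C@@H]1CCCCCCCC)=O)=C)([NH2+:2]CCC)[O-:3].[nH:5]1cccc[c:4]1=[O:8]>>C(CC[C@H]1SC(C(=C)[C@@H]1[C@@]([OH:3])(OCC(F)(F)F)[NH:2]CCC)=O)CCCCC.[OH:8][c:4]1[n:5]cccc1`, the forecaster thought of the pyridone as a shuttle with two working ends. The step is a proton relay via 2-pyridone which converts a zwitterionic tetrahedral adduct into the neutral one. In the substrate O3 bears a negative charge and N2 a positive one, and both sit on the same carbon, which also carries the trifluoroethoxy group. N2 bears H2. In the pyridone N5 bears H5, and O8 is bonded to C4. Two bonds form, O3-H5 and H2-O8, and two break, N2-H2 and N5-H5.

The forecaster reasoned that the substrate would be a very high-energy species in the gas phase, with a strongly basic oxyanion and a strongly acidic ammonium proton. Neutralising the charges should release much more energy than the tautomerisation of the pyridone would cost, and the step should be strongly downhill. The forecaster judged that two short, strong contacts through the transferring protons would hold the reactants ready for the relay. The barrier was expected to be mainly the cost of compressing the ring formed by those contacts and of shifting the pyridone's electrons. A strongly exothermic step should have an early transition state. The forecaster argued that the driving force would be greatest at the oxyanion, and it pictured H5 as the proton further along. N5-H5 should be stretched at the saddle point, with H5 near O3 but not fully bound to it. The forecaster expected H2 to move only moderately. N2-H2 should be lengthened beyond its normal value, since the contact to O8 should tighten as the pyridone gains anionic character.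

The neural network potential OrbMol v2 yielded geometries and energies. For the energies, the measure is gas-phase electronic energy, from the minimum at the start of the path; at the start of the path the molecules form one complex. For the step as a whole the calculation returns a reaction energy that comes to -3.6 kcal/mol between the path's two minima, with the products together as one complex. The climb to the saddle point comes out as a barrier of 4.8 kcal/mol. The blind forecast of 3.0 kcal/mol for the barrier ended up 1.8 kcal/mol too low. The start is one located arrangement of the partners, in one conformer, which need not be the lowest.

The geometry of the saddle point comes next, beginning with H5. The optimised structure shows O3-H5 at 1.31 Å at the saddle. The guess of 1.30 Å for O3-H5 ended up 0.01 Å too short. The product has O3-H5 of length 0.99 Å at the end of the path. On the pyridone's nitrogen, the reactant has N5-H5 measuring 1.05 Å at the reactant end of the path, and the saddle point has an N5-H5 distance of 1.18 Å at the saddle point.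

The bond orders are of Wiberg's kind, from GFN2-xTB. For H5, the transition state shows an O3-H5 bond order of 0.31 in the transition structure and an N5-H5 bond order of 0.57. Within the pyridone, the saddle point has an O8-C4 bond order of 1.32.

That leaves H2. Toward the pyridone's oxygen, the transition state shows H2-O8 measuring 1.19 Å at the saddle and an H2-O8 bond order of 0.47, and the product has H2-O8 at 1.00 Å at the product end of the path. Toward the substrate's nitrogen, the saddle point has an N2-H2 bond order of 0.41 in the transition state. In the reactant the computed geometry has N2-H2 of length 1.06 Å at the start of the path, and the saddle point has N2-H2 measuring 1.31 Å in the transition state. The forecast of 1.15 Å for N2-H2 came out 0.16 Å too short. The guess that H5 would be the proton further along did not hold, since the lengths and bond orders both put H2 ahead. The potential imitates ωB97M-V/def2-TZVPD. One shift fitted to DFT on like steps lowered the energy of the saddle point by three tenths of a kcal/mol. Zero-point energy is missing from the electronic energies, and a hydrogen moves in this step.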